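I look at the drawing first: `CCC(=O)[C@H]1C[N:1]([Si:4](C)(C)C)[C:3]1=[O:6]>>CCC(=O)[C@H]1C[N:1]=[C:3]1[O:6][Si:4](C)(C)C`. The trimethylsilyl group sits on N1. N1 is bonded to C3, and C3 carries O6. The ring has four atoms. A propanoyl group stands on the ring carbon next to C3. Now the other member: `C[Si:4](C)(C)[N:1]1CC[C:3]1=[O:6]>>C[Si:4](C)(C)[O:6][C:3]1=[N:1]CC1`. Same ring, same silyl group, same N1, C3 and O6. The ring carbon next to C3 bears only hydrogen here. That is the one change, and it stands one bond from C3.

I commit to the bond changes. Si4-O6 forms. Si4-N1 breaks. N1-C3 rises to a double bond. C3-O6 drops to a single bond. The silyl group moves from N1 to O6.

What would the propanoyl group do to the barrier? The forecaster reasoned that its ketone would withdraw electron density through the saturated carbon. It reasoned that O6 would then be a weaker donor toward silicon. It reasoned, mistakenly, that the reactant could fold and place the ketone oxygen near silicon; the small, rigid ring holds those atoms well apart. The forecaster expected that supposed weak contact to be lost in the bridging transition state. It judged that counting from such a minimum would add to the barrier. The forecaster expected the hydrogen member to have the lower barrier. It guessed a definite size for the gap as well.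

Unless something else is named, barriers are counted from the reactant at its lowest located minimum and given in electronic energy, in the gas phase, at ωB97M-V/def2-TZVP//B3LYP-D3(BJ)/def2-SVP. The blind forecast that the hydrogen member would have the lower barrier holds: the barrier in electronic energy above the reactant at its lowest located minimum at ωB97M-V/def2-TZVP//B3LYP-D3(BJ)/def2-SVP in the gas phase for the hydrogen member, 34.9 kcal/mol, is lower than that for the propanoyl member, 37.2 kcal/mol. On the size of the gap, the blind forecast of 2.0 kcal/mol for the gap by which the hydrogen member would lie below the other, both barriers taken in electronic energy above the reactant at its lowest located minimum at ωB97M-V/def2-TZVP//B3LYP-D3(BJ)/def2-SVP in the gas phase, came out 0.3 kcal/mol too small, which counts as a hit. In the calculation, the barrier in electronic energy above the reactant at its lowest located minimum at ωB97M-V/def2-TZVP//B3LYP-D3(BJ)/def2-SVP in the gas phase of the propanoyl member lies 2.3 kcal/mol above that of the hydrogen member.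

I turn to the transition states. By bond order is meant the Wiberg bond order in the IAO basis, at B3LYP-D3(BJ)/def2-SVP. I start with the propanoyl member, where the change was made. My question is Si4-O6 against Si4-N1. Here, at the transition state of the propanoyl member, Si4-O6 and Si4-N1 are about equally far along. Now the hydrogen member: Si4-O6 and Si4-N1 are about equally far along at the transition state of the hydrogen member. Side by side, the two members are about the same in the mean share of their change in bond order that the two forming and breaking bonds have made, the share of its change in bond order that Si4-O6 has made, the share of its change in bond order that Si4-N1 has made and the synchronicity, all at the transition state. As for the place on the path, the transition state is central in both members.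

I still need the end of the step. For the product side, the reaction energy in electronic energy between the reactant and the product, each at its lowest located minimum at ωB97M-V/def2-TZVP//B3LYP-D3(BJ)/def2-SVP in the gas phase for the hydrogen member, 8.2 kcal/mol, is lower than that for the propanoyl member, 10.1 kcal/mol. Back to the barriers, at the level of the geometries: the barrier in electronic energy above the reactant at its lowest located minimum at B3LYP-D3(BJ)/def2-SVP in the gas phase for the hydrogen member, 38.8 kcal/mol, is lower than that for the propanoyl member, 41.4 kcal/mol.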